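A formyl group on a nitrogen of a urea meets dihydrogen in `CN(C(N)=O)[CH:1]=[O:9].[H][H]>>CN(C(N)=O)[CH2:1][OH:9]`. In this step a carbon-hydrogen bond forms, a hydrogen-oxygen bond forms, a hydrogen-hydrogen bond breaks and a carbon-oxygen double bond becomes a single bond; the steps of its class, steps that start from two molecules, taken from a public data set and computed anew, all share this pattern of bonds between the same elements. Membership goes by the changing bonds and by which of them share an atom, not by what else the molecules bear; the largest member has 9 non-hydrogen atoms. The urea bears a methyl group and a formyl group on one and the same nitrogen, and the partner is dihydrogen, in which Ha and Hb are bonded to each other and to nothing else. C1 is the formyl carbon: it carries one hydrogen, a double bond to O9 and a single bond to that nitrogen. O9 is a terminal oxygen, bonded to C1 alone. The nitrogen next to C1 has no hydrogen of its own; its three bonds run to C1, to the methyl carbon and to the urea's carbonyl carbon. That carbonyl carbon in turn carries a second oxygen and an amino group with two hydrogens. No atom of either molecule has a formal charge. In the step, C1-Hb forms at the carbon and O9-Ha forms at the oxygen, Ha-Hb breaks, and C1-O9 drops to a single bond. At the saddle point C1, O9, Ha and Hb form a ring of four atoms. The product `CN([CH2:1][OH:9])C(N)=O` has a hydroxymethyl group on the nitrogen: C1 now bears two hydrogens, Hb among them, and O9 is a hydroxyl oxygen bearing Ha. The two barriers are taken from the separated molecules; one level serves throughout, B3LYP-D3(BJ)/def2-SVP, for geometries and harmonic frequencies too; free energies are for ideal gases at 1 atm each, 298.15 K; in this class two molecules meet at the saddle point. A free energy of activation holds more than the electronic barrier: the changes in zero-point energy and thermal enthalpy, and the entropy change times minus the temperature. In free energy the barrier of this step reads 77.2 kcal/mol, in electronic energy 69.6 kcal/mol: they differ by the correction, +7.6 kcal/mol. +7.8 kcal/mol is the entropy term by itself: where two molecules moved and turned freely, one unit does so at the saddle point, and the rest has become vibration. Four in five of 44 counted steps of the class show a correction from +8.0 kcal/mol to +10.2 kcal/mol, median +8.9 kcal/mol; this step's correction lies under that range. For a further step of the class: its electronic barrier plus 8.9 kcal/mol, margin 1.3 kcal/mol: enough in at least four of five counted steps. Checked on this step itself: 78.5 kcal/mol from the rule, 77.2 kcal/mol from the calculation, a distance of 1.3 kcal/mol, inside the margin; the margin is the greater distance from the median to an end of the range, so a step past the end nearer the median may still fall inside it.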